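`[CH2:5]=[O+:2][O-:6].Fc1c(F)c(F)c(C[OH:8])c(F)c1F`

The bonds to be made are C5-O8 and O6-H8, and the bond to be broken is O8-H8, in this reaction as drawn: `[CH2:5]=[O+:2][O-:6].Fc1c(F)c(F)c(C[OH:8])c(F)c1F>>Fc1c(F)c(F)c(C[O:8][CH2:5][O:2][OH:6])c(F)c1F`. The step drawn here, read from left to right, is an addition of the O-H bond of a single water or alcohol molecule across a carbonyl oxide, computed in the gas phase. On the left stand two separate molecules. The carbonyl oxide is a chain of three heavy atoms: C5 carries two hydrogens and a double bond to O2, O2 carries the formal positive charge and a single bond to O6, and O6 closes the chain with the formal negative charge. The alcohol is pentafluorobenzyl alcohol: a six-membered carbon ring with fluorine on five of its carbons and, on the sixth, a methylene group that bears O8, and O8 bears H8. On the right stands one neutral molecule, a hydroperoxide. The new bond C5-O8 joins the two molecules, with O8 on the carbon end of the chain. O8 is now an ether oxygen, bonded to the benzylic methylene carbon and to C5. C5 keeps its two hydrogens and has O8 and O2 as its two oxygen neighbours. C5-O2 drops to a single bond. H8 passes from O8 to O6, and O6 is now the end of a hydroperoxide group, bonded to O2 and the former H8. O2 and O6 carry no formal charge on this side. All energies are electronic energies in the gas phase; by reaction energy is meant the difference between the separate, relaxed molecules of the two sides; one set of geometries, optimised at B3LYP-D3(BJ)/def2-SVP, serves both levels. The reaction energy of this step is -55.5 kcal/mol at B3LYP-D3(BJ)/def2-SVP, -48.1 kcal/mol at B3LYP-D3(BJ)/def2-TZVP: a shift of +7.4 kcal/mol. In this class, with 95 steps counted, shifts run from +6.6 kcal/mol to +10.3 kcal/mol in eight cases of ten, with a median of +8.8 kcal/mol; this step is among those counted and lies inside that span. With a further step of this class in hand, the estimate of the reaction energy at B3LYP-D3(BJ)/def2-TZVP is the value at B3LYP-D3(BJ)/def2-SVP plus 8.8 kcal/mol, with a margin of 2.2 kcal/mol, that span's farthest reach from its median; it is the shift's spread that the margin measures: how near either level comes to the true value is another matter. For this step the rule yields -55.5 kcal/mol plus 8.8 kcal/mol, that is -46.7 kcal/mol; the calculation at B3LYP-D3(BJ)/def2-TZVP has -48.1 kcal/mol; the difference, 1.4 kcal/mol, is inside the margin.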